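Which bonds, named by their atom labels, have to be made and broken in `C[C:9]#[C:6]C.C1CCC([S:3][OH:4])C1>>C/[CH:9]=[C:6](\C)[S@:3](C1CCCC1)=[O:4]`? As drawn, from left to right, this step is a syn addition of a sulfenic acid to an alkyne over five centres, giving the vinyl sulfoxide.

Which bonds are new and which are gone? C9-H4 and C6-S3 are new on the product side, and O4-H4 is gone. H4 passes from O4 to C9. C9-C6 is drawn as a triple bond on the left and as a double bond on the right.

What are the molecules on the left? `C[C:9]#[C:6]C` is an alkyne with a chain of four carbons, with C9 and C6 as its two inner atoms and one methyl group on each. `[OH:4][S:3]C1CCCC1` is the sulfenic acid, with a ring of five carbons. One ring carbon carries S3, S3 carries O4, and O4 carries H4.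

What stands on the right? `C/[CH:9]=[C:6](\C)[S@@:3](=[O:4])C1CCCC1` is the vinyl sulfoxide, one molecule holding all the atoms of both partners. C9 bears a methyl group and the former H4, and C6 bears a methyl group and S3. S3 is bound to C6, to the ring carbon and to O4, which is drawn with a double line to S3. The two methyl groups stand cis across C9-C6, and H4 and S3 stand cis as well.

By reaction energy is meant the difference between the separate, relaxed molecules of the two sides; both levels are run on one set of geometries, from B3LYP-D3(BJ)/def2-SVP; all energies are electronic energies in the gas phase. The reaction energy of this step is -24.9 kcal/mol at B3LYP-D3(BJ)/def2-SVP, -29.6 kcal/mol at B3LYP-D3(BJ)/def2-TZVP, a shift of -4.7 kcal/mol. For this class (289 counted steps), the same change of level shifts the reaction energy by -5.9 kcal/mol in the median, by -6.6 kcal/mol to -4.5 kcal/mol in eight of ten; this step, one of those counted, lies inside that span. With a further step of this class in hand, the class's rule gives that step's reaction energy at B3LYP-D3(BJ)/def2-TZVP as the one at B3LYP-D3(BJ)/def2-SVP less 5.9 kcal/mol, usually to within 1.4 kcal/mol, as far as that span reaches from the median; such a margin covers the move from one level to the other and says nothing of the error left at the second. Applied to this step, the rule turns -24.9 kcal/mol into -30.8 kcal/mol (less 5.9 kcal/mol); the value computed at B3LYP-D3(BJ)/def2-TZVP is -29.6 kcal/mol; the two values lie 1.2 kcal/mol apart, inside the margin.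

How often such an estimate holds was counted on some computed cases of the class; for further cases it may hold less often.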